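`O=c1o[cH:7][cH:1][cH:4][c:6]1C(F)(F)F.c1coc([C:3]#[CH:8])c1`

I begin with what the drawing gives me. C6 carries the trifluoromethyl group and sits next to the ring carbonyl carbon. C7 carries one hydrogen and is bonded to the ring oxygen. These two carbons stand at the ends of a four-carbon run: C7, C1, C4, C6. In the other partner the furan ring sits on C3, and C8 is the terminal carbon with its hydrogen. I write the step down: `O=c1o[cH:7][cH:1][cH:4][c:6]1C(F)(F)F.c1coc([C:3]#[CH:8])c1>>O=C1O[C@@H:7]2[CH:1]=[CH:4][C@@:6]1(C(F)(F)F)[CH:8]=[C:3]2c1ccco1`. As drawn, from left to right, this step is a Diels-Alder reaction of a 2-pyrone with an alkyne. Two bonds form, C6-C8 and C7-C3. C6 ends up bonded to four carbons. The drawn product has a double bond between C3 and C8 and another between C1 and C4.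

Now I take up the forecaster's reasoning. The forecaster reasoned that the ring carbonyl and the trifluoromethyl group would drain electron density from the ring and, mistakenly, that they would concentrate electrophilic character on C6, when the electrophilic end of this diene is in fact the far carbon, C7. It reasoned that the furan ring would push electron density into the triple bond and make C8 the nucleophilic end. The forecaster concluded that C6-C8 would run ahead of C7-C3. It expected both bonds to form in one passage through one transition state, with no intermediate. The forecaster reasoned that a reluctant triple bond, the ring's lost stabilization and the quaternary centre at C6 would push the barrier up. It thought the donor-acceptor match would pull the barrier down somewhat. The forecaster judged that the transition state would be central.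

Now the calculation. The level is B3LYP-D3(BJ)/def2-SVP in the gas phase and the energies are given in electronic energy, unless something else is named; a barrier is counted from the complex of the two partners. The charges are IAO charges and the bond orders are of Wiberg's kind, in the IAO basis. I look at C6-C8 and C7-C3. At 3% of the stretch of the path in which the bonds change the electronic energy at B3LYP-D3(BJ)/def2-SVP in the gas phase is 14.4 kcal/mol above the complex of the two partners, with C6-C8 at 2.60 Å (bond order 0.06), C7-C3 at 2.68 Å (0.05).

Where does the transition state lie? The transition state lies at 43% of the stretch of the path in which the bonds change.

How high is the pass? The calculation gives a 27.6 kcal/mol barrier in electronic energy above the complex of the two partners at ωB97M-V/def2-TZVP//B3LYP-D3(BJ)/def2-SVP in the gas phase. The path itself carries a 24.7 kcal/mol barrier in electronic energy above the complex of the two partners at B3LYP-D3(BJ)/def2-SVP in the gas phase. The blind forecast of 22.0 kcal/mol for the barrier in electronic energy above the complex of the two partners at B3LYP-D3(BJ)/def2-SVP in the gas phase lies 2.7 kcal/mol under the calculated value.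

I commit to the position next. On that score, the blind forecast that the transition state would be central does not hold: the two forming bonds have made 34% of their change in bond order at the transition state, on average: by that measure (under 40% early, over 60% late) it is early; where it lies on the way, in per cent of the stretch, is another measure.

And at the transition state itself, how do the two forming bonds compare? C7-C3 and C6-C8 are about equally far along at the transition state.

Do the two bonds change one after the other? C6-C8 reaches half of its change at 55% of the stretch of the path in which the bonds change, and C7-C3 reaches half of its change at 53% of that stretch. The blind forecast that C6-C8 would change before C7-C3 along the path stays open: the calculation does not settle it.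

I turn to the shape of the whole path. The forecast that the path would run in one stage holds: the path runs in one stage.

I return to C6-C8 and C7-C3 past the saddle point. At 50% of the stretch of the path in which the bonds change the electronic energy at B3LYP-D3(BJ)/def2-SVP in the gas phase is 24.0 kcal/mol above the complex of the two partners, with C6-C8 at 2.17 Å (bond order 0.42), C7-C3 at 2.14 Å (0.43). The point at 50% of that stretch is not the path's end: its energy stands 55.4 kcal/mol above the minimum at the product end of the path. Last I note a reaction energy in electronic energy between the minima at the two ends of the path at B3LYP-D3(BJ)/def2-SVP in the gas phase that comes to -31.4 kcal/mol.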